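How high is the barrier for the step `C[C:5](=[O:4])[N:6](C)[Si:7](C)(C)C(F)(F)F>>C/[C:5]([O:4][Si:7](C)(C)C(F)(F)F)=[N:6]\C`, and what does its transition state look like?

The forecaster thought that O4 would be a good nucleophile toward Si7 in the same molecule, since the delocalized amide would already place negative charge on that oxygen. It reasoned that the lone pair on N6 would be partly engaged in that delocalization.

The step drawn here, read from left to right, is a 1,3-shift of a silyl group from nitrogen to oxygen.

Let us take the drawing slowly, because everything else rests on it. On the left, Si7 is bonded to N6, and N6 also carries a methyl group and C5. C5 bears a methyl group and a double bond to O4. Si7 carries two methyl groups and the trifluoromethyl group. On the right, Si7 is bonded to O4, and C5 is double bonded to N6. So Si7-O4 forms and Si7-N6 breaks, while C5-O4 drops to a single bond and N6-C5 rises to a double bond.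

The forecaster went on from there to the silicon centre. It reasoned that the trifluoromethyl group would make silicon more Lewis acidic and lower the cost of a pentacoordinate arrangement. It pictured a trigonal bipyramid with nitrogen and oxygen in roughly apical positions, which is mistaken, since both are bonded to C5 and so only one of them could be apical. A ring through Si7, N6, C5 and O4 would force an acute angle at silicon and, the forecaster wrongly supposed, at carbon, where the angle would narrow but stay obtuse; the forecaster judged those angles to be the main source of the barrier. The forecaster argued that silicon would tolerate such a hypervalent geometry well. It assumed that the shift would be concerted, with no charge separation beyond what the amide already had. The forecaster inferred a figure for the barrier from these considerations.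

For the shape of the saddle point, the forecaster compared the bonds gained and lost. It reasoned that the silicon-oxygen bond would be somewhat stronger than the silicon-nitrogen bond. It reasoned also that the carbon-nitrogen pi bond would be weaker than the carbon-oxygen pi bond. It concluded that the step would be close to thermoneutral. It expected a central transition state, with both partial bonds stretched by a similar fraction.

That ends the reasoning from the drawing. We can now take the calculation one item at a time, beginning with the height of the climb.

Unless something else is named, an energy here is an electronic energy at ωB97M-V/def2-TZVP on geometries from B3LYP-D3(BJ)/def2-SVP in the gas phase, and a barrier is counted from the reactant at its lowest located minimum. The calculation gives a 13.6 kcal/mol barrier in electronic energy above the reactant at its lowest located minimum at ωB97M-V/def2-TZVP//B3LYP-D3(BJ)/def2-SVP in the gas phase. The blind forecast of 22.0 kcal/mol for the barrier in electronic energy above the reactant at its lowest located minimum at ωB97M-V/def2-TZVP//B3LYP-D3(BJ)/def2-SVP in the gas phase came out 8.4 kcal/mol too high.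

For the two ends of the step, the computed result is a 3.7 kcal/mol reaction energy in electronic energy between the separate, relaxed molecules of the two sides at ωB97M-V/def2-TZVP//B3LYP-D3(BJ)/def2-SVP in the gas phase.

Now to the saddle point itself, which has a single imaginary frequency of 142i cm-1. In that motion, Si7-O4 makes up 68% of the stretching of the two forming and breaking bonds in the imaginary mode, and Si7-N6 makes up 32% of the stretching of the two forming and breaking bonds in the imaginary mode.

Take the bond that breaks. The optimised structures have Si7-N6 at 1.79 Å at the reactant end of the path and Si7-N6 at 1.98 Å at the transition state. The forecast of 2.05 Å for Si7-N6 came out 0.07 Å too long, which counts as a hit.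

The bond that forms comes next, and here the path has Si7-O4 at 1.71 Å at the product end of the path and Si7-O4 at 1.98 Å at the transition state. The forecast of 2.00 Å for Si7-O4 came out 0.02 Å too long, which counts as a hit.

Lengths are one measure, and bond orders are another. By bond order is meant the Wiberg bond order in the IAO basis, by charge the IAO charge, at B3LYP-D3(BJ)/def2-SVP. The saddle point carries an Si7-O4 bond order of 0.41 at the transition state and an Si7-N6 bond order of 0.51. Around C5 the optimised structure has an N6-C5 bond order of 1.50 and a C5-O4 bond order of 1.32.

Charges can be read atom by atom. On the silicon there is a charge of 1.15 e on Si7 at the reactant end of the path and a charge of 1.17 e on Si7 at the transition state. Nitrogen carries a charge of -0.44 e on N6 at the reactant end of the path and a charge of -0.36 e on N6 at the transition state. Oxygen carries a charge of -0.48 e on O4 at the reactant end of the path and a charge of -0.53 e on O4 at the transition state.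

That leaves the shape of the saddle point, taken bond by bond. Si7-O4 stands at 53% of its change in bond order, and Si7-N6 stands at 39% of its change in bond order. On average the two forming and breaking bonds stand at 46% of their change in bond order. The blind forecast that the transition state would be central holds: the saddle point is central.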